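`Cc1nn(C)c[c:6]1[NH:3][C:1](=[O:2])[C@H:5](NC(=O)Nc1ccc(Br)cc1)C1CCCC1`

On one end of the bond C1-N3 I find the carbonyl oxygen O2 and the carbon C5; on the other end sit H3 and the pyrazole carbon C6: `Cc1nn(C)c[c:6]1[NH:3][C:1](=[O:2])[C@H:5](NC(=O)Nc1ccc(Br)cc1)C1CCCC1`. C5 carries a cyclopentyl ring and a urea nitrogen, and that urea ends in a bromophenyl ring. The pyrazole ring bears two methyl groups, one on a ring nitrogen and one on a ring carbon beside C6. The motion is a rotation around the carbon-nitrogen bond of an N-aryl amide. The drawing gives me the atoms and leaves the path open. Behind both energies and geometries stands a neural network potential named OrbMol v2. I write down my questions. Which atom faces O2 at each end? Which way do the torsions run? What happens to C1-N3 at the top? Does N3 keep its shape on the way over? Does the pyrazole ring stay still? What does the trip cost?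

I begin with the two ends. H3 and C6 trade places: H3 is on the side of O2 in the form it leaves, C6 in the form it reaches. Now I follow the angles. The dihedral angle O2-C1-N3-H3 is about 0° in the form it leaves, 64° at the saddle point and about -165° in the form it reaches. The torsion angle O2-C1-N3-C6 is about -170° in the form it leaves, -56° at the transition state and about 0° in the form it reaches. At the saddle point H3 and C6 straddle the carbonyl plane and lean toward O2. I turn to the bond itself. C1-N3 comes to 1.45 Å at the transition state, against 1.36 Å in the form it leaves and 1.36 Å in the form it reaches. Next I return to my question about shape. The total of the bond angles around N3 reads about 330° in the transition state, against 359° in the form it leaves and 358° in the form it reaches. I check the carbonyl carbon and its neighbours. C1-O2 runs from 1.22 Å through 1.20 Å at the transition state to 1.22 Å. C1-C5 is 1.53 Å at all three points. I look at the ring end. A turn about C6-N3 comes with the motion. OrbMol v2 mimics ωB97M-V with def2-TZVPD. Now I turn to the energies. Values are gas-phase electronic energy, measured from the starting form. The trip costs a climb of 19.5 kcal/mol to the saddle point. The path was traced from a single starting conformer. I also write down a barrier of 17.7 kcal/mol for the way back. Counted from the start, the final form is 1.8 kcal/mol higher. One last note goes in my margin. Just one of the two ways over the top was followed.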